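In `C/[CH:6]=[C:4](\N)O[CH:5]=[O:3]>>C[C@@H:6]1[O:3][C@H:5]2O[C@:4]21N`, an amino group and the single-bonded oxygen of a formate ester sit on the alkene carbon C4, a methyl group and a hydrogen sit on the alkene carbon C6, and a hydrogen and the carbonyl oxygen O3 sit on the formyl carbon C5. Sorted by what happens to the bonds, this step stands with steps that start from one molecule, from a public data set, recomputed alike, in which likewise a carbon-carbon bond forms, a carbon-oxygen bond forms, a carbon-carbon double bond becomes a single bond and a carbon-oxygen double bond becomes a single bond. Of a structure only the changing bonds, and which of them have an atom in common, decide on membership; 9 non-hydrogen atoms is the largest member's size. The ester oxygen links C4 to C5, so the chain runs from O3 through C5, that oxygen and C4 to C6. C4-C5 forms between the alkene carbon that carries the amino group and the formyl carbon. C6-O3 forms between the alkene carbon that carries the methyl group and the carbonyl oxygen. C4-C6 drops to a single bond, and C5-O3 drops to a single bond. At the saddle point the reacting atoms C4, C5, O3 and C6 form a ring of four atoms. The product is a bicycle with two new rings sharing C4-C5: a four-membered ring of C4, C5, O3 and C6, and a three-membered ring of C4, C5 and the former ester oxygen. In it C4 bears the amino group, C5 a hydrogen, and C6 the methyl group and a hydrogen, and all three carbons are stereocentres as drawn. Geometries from B3LYP-D3(BJ)/def2-SVP; on them electronic energies in the gas phase, barriers from the minimum at the reactant end of the path. This step's barrier is 83.1 kcal/mol at M06-2X/def2-TZVP and 80.1 kcal/mol at ωB97M-V/def2-TZVP: it moves by -3.0 kcal/mol. Over 118 steps of the class, computed alike, that change has a median of -1.8 kcal/mol; its middle eight tenths run from -2.7 kcal/mol to -0.7 kcal/mol: this step lies under the lower end of that span. For a next step of this class computed alike: add the class's median to the barrier at M06-2X/def2-TZVP and allow for 1.1 kcal/mol: in eight of ten or more of these steps the sum lay that near the barrier at ωB97M-V/def2-TZVP. Taken as it is, this step's barrier at M06-2X/def2-TZVP misses the one at ωB97M-V/def2-TZVP by 3.0 kcal/mol; with the median added the sum reads 81.3 kcal/mol and misses by 1.2 kcal/mol: outside the allowance. This step is one of the 118 steps counted.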